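`c1cncc([C:9]([CH:7]=[C:1]=[O:3])=[O:4])c1.CO[C:2]#[CH:6]>>CO[c:2]1[o:4][c:9](-c2cccnc2)[cH:7][c:1](=[O:3])[cH:6]1`

`Fc1c(F)c(F)c([C:9]([CH:7]=[C:1]=[O:3])=[O:4])c(F)c1F.CO[C:2]#[CH:6]>>CO[c:2]1[o:4][c:9](-c2c(F)c(F)c(F)c(F)c2F)[cH:7][c:1](=[O:3])[cH:6]1`

The two reactions drawn here belong to one class: read from left to right, each is a [4+2] cycloaddition of an alpha-oxoketene with an alkyne to a 4H-pyran-4-one.

The single change: the 3-pyridyl member has a 3-pyridyl ring on C9, the pentafluorophenyl member has a pentafluorophenyl ring on C9, and everything else in the two drawings is identical. In the 3-pyridyl ring, the nitrogen stands one carbon away from the ring carbon bonded to C9. In the pentafluorophenyl ring, each of the five remaining ring carbons carries a fluorine.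

Both oxoketenes are built the same way: C9 holds the ring, a carbonyl oxygen O4 and C7; C7 carries one hydrogen and is double-bonded to C1; C1 is double-bonded to O3. The alkyne is the same in both members: C2 carries a methoxy group, C6 carries a hydrogen, and a triple bond joins the two.

Two bonds form: O4-C2 and C1-C6. As drawn, no pair of atoms comes apart. O4-C9 drops to a single bond, C7-C1 drops to a single bond, C9-C7 rises to a double bond, and C2-C6 drops to a double bond.

The changed ring sits on C9, an atom that forms no new bond of its own but stands right next to O4, which gains the new bond to C2.

Each product is a six-membered ring with one ring oxygen. O4 is that oxygen, with C2 and its methoxy group on one side and C9 and its aryl ring on the other; C1 carries O3 as a carbonyl.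

Every barrier below is an electronic energy in the gas phase; the zero of both barriers is the separated molecules; a gap is called only where it is larger than 1.0 kcal/mol; each structure is the one optimised at B3LYP-D3(BJ)/def2-SVP, whatever the level of its energy.

At M06-2X/def2-TZVP one finds a barrier of 10.1 kcal/mol for the 3-pyridyl member and of 8.1 kcal/mol for the pentafluorophenyl member; the gap is 2.0 kcal/mol, and the lower barrier is the pentafluorophenyl member's.

The 3-pyridyl member's barrier stands at 9.8 kcal/mol and the pentafluorophenyl member's at 7.7 kcal/mol at ωB97M-V/def2-TZVP; between the two lies a gap of 2.1 kcal/mol, the pentafluorophenyl member being the lower.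

Between M06-2X/def2-TZVP and ωB97M-V/def2-TZVP the two barriers move by -0.3 kcal/mol (the 3-pyridyl member) and -0.4 kcal/mol (the pentafluorophenyl member); the gap between the two, counted as the pentafluorophenyl member's barrier less the 3-pyridyl member's, changes from -2.0 kcal/mol to -2.1 kcal/mol, by 0.1 kcal/mol.

Over 333 counted pairs, made of 229 reactions of this class, by size, the median move is 0.9 kcal/mol for a barrier and 0.3 kcal/mol for a gap, and eight gaps of ten move by 0.5 kcal/mol or less; where the gap is called at M06-2X/def2-TZVP, in 231 pairs, the order holds at ωB97M-V/def2-TZVP in 212, turns in none and is too close to call in 19; this pair is among those counted.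

With a further pair of the class in view, take the gap at M06-2X/def2-TZVP as the estimate of the gap at ωB97M-V/def2-TZVP, usually to within 0.5 kcal/mol; a single barrier is another matter: its median move, 0.9 kcal/mol, is at least twice the gap's, 0.3 kcal/mol; how true either level is lies outside these numbers.

This pair's gap moves by 0.1 kcal/mol, within the 0.5 kcal/mol that eight of ten keep; and the order stands: the lower barrier is the pentafluorophenyl member's at M06-2X/def2-TZVP and at ωB97M-V/def2-TZVP.

How often such an estimate holds was counted on some computed cases of the class; for further cases it may hold less often.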